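`N[CH:1]=[O:5].[H]/N=[CH:3]/[NH:8]N`

Two bonds have to be made, N8-C1 and C3-O5, and one has to be broken, N8-C3, in `N[CH:1]=[O:5].[H]/N=[CH:3]/[NH:8]N>>[H]/N=[CH:3]/[O:5][CH:1](N)[NH:8]N`. Steps of two public data sets, computed anew, with the same pattern of forming, breaking and order-changing bonds between the same elements make up its class.

One partner is formamide, `N[CH:1]=[O:5]`. Its carbon C1 carries a hydrogen and an amino group, and its oxygen O5 is bonded to C1 alone, by a double bond. The other partner is `[H]/N=[CH:3]/[NH:8]N`, a formamidine with an extra amino group on one nitrogen. Its carbon C3 carries a hydrogen, a double bond to an imine nitrogen that bears its own hydrogen, and a single bond to N8. N8 carries a hydrogen and the terminal amino group, and that nitrogen-nitrogen single bond stays as drawn on both sides of the arrow.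

The two carbons exchange partners: C3 gives up N8 and takes on O5, while C1 takes on N8 and stays bonded to O5. C1-O5 drops to a single bond in the same step. At the saddle point, the reacting atoms C1, O5, C3 and N8 form a ring of four atoms.

The product, `[H]/N=[CH:3]/[O:5][CH:1](N)[NH:8]N`, is an open chain in which O5 now links C1 and C3. C1 bears four single bonds, to its hydrogen, its amino group, O5 and N8. C3 bears its hydrogen, the imine double bond and O5.

On geometries from B3LYP-D3(BJ)/def2-SVP throughout: electronic energies in the gas phase, with barriers from the separated molecules. -4.6 kcal/mol: by so much this step's barrier moves from B3LYP/def2-SVP, 56.0 kcal/mol, to B3LYP-D3(BJ)/def2-SVP, 51.4 kcal/mol. The 121 steps of its class computed alike show -5.4 kcal/mol in the median for that change, eight of ten between -7.3 kcal/mol and -4.1 kcal/mol: this step lies inside that span. The barrier at B3LYP/def2-SVP with the class's median added came within 1.9 kcal/mol of the barrier at B3LYP-D3(BJ)/def2-SVP in eight of ten or more of these steps: allow for as much on a next step of the class. For this step the sum is 50.6 kcal/mol and the barrier at B3LYP-D3(BJ)/def2-SVP 51.4 kcal/mol: 0.8 kcal/mol apart, within the allowance; with nothing added the two barriers lie 4.6 kcal/mol apart; this step is itself among the 121 steps counted.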